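Notes for later. Drawn out, `[H]/N=[C:4](\C)[CH2:5]C[C:8](O)=[O:12]>>[H]/N=[C:4](\C)[O:12][C:8]1(O)C[CH2:5]1` is the first reaction and `[NH:3]=[CH2:9].NN(N)[C:1](=O)[NH2:10]>>NN(N)[C:1](=O)[CH2:9][NH:3][NH2:10]` is the second reaction.

The first reaction starts from a single open chain with a functional group at each end. One end is a carboxylic acid: C8 carries a hydroxyl group and a double bond to O12. The other end is an imine: C4 carries a methyl group and a double bond to a nitrogen that bears one hydrogen. Two methylene carbons link the ends, C5 next to C4 and an unlabelled one next to C8.

Read the arrow atom by atom. C5 starts out bonded to C4 and ends up bonded to C8. C5-C4 breaks and C5-C8 forms, so a ring closes. That ring is three-membered: C8, C5 and the unlabelled methylene. C4-O12 forms as well, and C8-O12 drops to a single bond. In the drawn product O12 bridges C4 and C8. The count for this reaction: two bonds form, one breaks, and one double bond drops to a single bond. The hydroxyl group on C8 stays where it was, and so does the methyl group on C4. The imine nitrogen takes no part in the bonds that change, and C4 still has its double bond to it, with O12 sitting where C5 used to be. What is there at the end that was missing at the start: a three-membered ring and an oxygen bridge between two carbons. What is gone: the carbonyl of the acid and the open chain. At the saddle point the reacting atoms form a ring of four atoms: C4, C5, C8 and O12. All of it is one step, with one molecule in and one molecule out.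

All barriers here stand at ωB97M-V/def2-TZVP on geometries from B3LYP-D3(BJ)/def2-SVP in the gas phase; the first reaction's barriers are counted from the minimum at the reactant end of the path, the second's from the separated molecules. Temperature 298.15 K; zero-point and thermal terms from a frequency calculation at B3LYP-D3(BJ)/def2-SVP. The barrier of the first reaction, kind by kind, in kcal/mol: 98.7 (electronic energy), 96.1 (with zero-point energy), 95.6 (enthalpy), 98.0 (free energy, harmonic, 1 atm), 97.1 (free energy, low modes after Grimme, 1 M).

The second reaction starts from two separate molecules. One is an imine of a single carbon, with C9 doubly bonded to N3. The other is a urea-type molecule: the carbonyl carbon C1 carries the amino nitrogen N10 on one side and, on the other, a nitrogen bearing two amino groups of its own.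

Same reading of the arrow. C1-N10 breaks, C9-C1 forms, N3-N10 forms, and C9-N3 drops to a single bond. N10 starts on the carbonyl carbon and ends up on N3, and C9 takes its place on C1. The carbonyl at C1 stays, and so does the nitrogen with its two amino groups. The product is one open chain and has no ring. New in it are a carbon-carbon bond and a nitrogen-nitrogen bond; the imine double bond is gone. Here too the reacting atoms form a ring of four atoms at the saddle point: C1, C9, N3 and N10. The whole change in the second reaction is one step as well, with two molecules in and one out.

For the second reaction, in kcal/mol: 84.5 in electronic energy, 85.8 with zero-point energy, 84.3 as an enthalpy, 98.3 as a free energy (harmonic, 1 atm), 96.5 as a free energy (low modes after Grimme, 1 M).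

The left side of the second reaction holds a separate pair of molecules, the left side of the first reaction one chain. At 298.15 K a move of the standard state from 1 atm to 1 M takes 1.9 kcal/mol (RT ln 24.46) off a free-energy barrier where two molecules become one saddle point, as in the second reaction; where one species goes in, as in the first reaction, it changes nothing. What is left of the last step once the standard state is set aside, -0.9 in the first reaction and +0.1 kcal/mol in the second, is the low modes' treatment after Grimme.

Count what stands on the left of each arrow: two molecules go into the second reaction, one into the first reaction; in neither is a hydrogen among the atoms whose bonds form or break.

Much else can be read off the two drawings. In each, two bonds form, one breaks and one double bond drops to a single bond. Each reaction ends as one molecule. The reacting ring holds three carbons and one oxygen in the first reaction, two carbons and two nitrogens in the second. In the first reaction the double bond that gives way is a carbonyl, and the imine keeps its double bond to the end. In the second reaction it is the other way round: the imine double bond gives way and the carbonyl stays. The first product holds a new three-membered ring, while the second product is an open chain. The first reaction moves a carbon and an oxygen between two ends of one molecule; the second reaction puts one molecule's carbon and nitrogen between two atoms of the other. The count of molecules is one difference among several.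

With the two rings of four atoms in view, adding zero-point energy moves the first reaction's barrier by -2.6 and the second reaction's by +1.3 kcal/mol: the first reaction's step is the lower by 3.9 kcal/mol.

Each of the two reactions forms two bonds and breaks one, and the first reaction's barrier is the higher by 14.2 kcal/mol in electronic energy; in free energy (low modes after Grimme, 1 M) no more than 1.0 kcal/mol lies between the two.

On one side stands the chain that closes a three-membered ring, on the other the imine and the urea-type molecule that join into one open chain.

Step by step, the first reaction's barrier less the second's changes by -3.9 with zero-point energy, by +1.0 on the way to enthalpy, by -11.6 on the way to free energy and by +0.9 kcal/mol in the last step: together -13.6 kcal/mol, from +14.2 kcal/mol in electronic energy to +0.6 kcal/mol in free energy (low modes after Grimme, 1 M). Of the four steps the step to free energy moves the gap most; the step to free energy and the step to enthalpy pull against each other.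

Back to the count of molecules on the left of each arrow: from enthalpy to free energy (harmonic, 1 atm) the second reaction's barrier shifts by +14.0 and the first reaction's by +2.4 kcal/mol; 11.6 kcal/mol lies between the two steps, and the higher one is the second reaction's.

The chain of the first reaction is one molecule at the start and still one structure at its saddle point. The first reaction's step from enthalpy to free energy (harmonic, 1 atm), +2.4 kcal/mol, by its parts: 0.0 from translation, +0.1 from rotation, +2.3 kcal/mol from vibrations.

In the second reaction the imine and the urea-type molecule are two molecules that are one structure at the saddle point. The second reaction's step from enthalpy to free energy (harmonic, 1 atm), +14.0 kcal/mol, by its parts: +10.5 from translation, +4.8 from rotation, -1.3 kcal/mol from vibrations.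

Setting the chain beside the pair, translation and rotation, the motion of whole molecules, move the second reaction's barrier by +15.3 and the first reaction's by +0.1 kcal/mol: in the second reaction the vibrations give back a part of what the lost motion costs.

Here the second reaction is the one with two molecules going in: as in 100 of 100 pairs of this kind, the reaction from two molecules has the higher step from enthalpy to free energy.

Two molecules that move and turn freely become one structure at the saddle point; motions of whole molecules become vibrations, entropy is lost, and at 298.15 K that loss raises the free-energy barrier.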